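In `CCC[C:7]1=[C:3](C(F)(F)F)[CH2:4][N:9]=[N:8][CH2:2]1>>CCC[C:7]([C:3](C(F)(F)F)=[CH2:4])=[CH2:2].[N:9]#[N:8]` the bonds to be broken are C4-N9 and C2-N8, the two links that tie the nitrogen pair into the ring. C4-C3 rises to a double bond, C7-C2 rises to a double bond, and C3-C7 drops to a single bond. N8-N9, a double bond in the ring, ends as the triple bond of dinitrogen. No new link between heavy atoms appears as drawn: the six-membered ring of C2, C7, C3, C4, N9 and N8 opens at two places, and the trifluoromethyl group on C3 and the propyl chain on C7 stay where they are. As drawn, from left to right, this step is a retro-Diels-Alder loss of dinitrogen from a 3,6-dihydropyridazine to a diene.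

How high is the barrier to this change, and how far does that number differ from level to level? The saddle point and the minima on both sides were optimised at B3LYP-D3(BJ)/def2-SVP, and each other level here is a single point on those same geometries. What follows is electronic energy at B3LYP-D3(BJ)/def2-SVP in the gas phase wherever nothing else is named, with each barrier counted from the reactant at its lowest located minimum.

What, then, does each other level do to the barrier? Start where the functional stays and only the basis set changes. In electronic energy in the gas phase, the change from B3LYP-D3(BJ)/def2-SVP to B3LYP-D3(BJ)/def2-TZVP//B3LYP-D3(BJ)/def2-SVP lowers the barrier, counted from the reactant at its lowest located minimum, by 1.8 kcal/mol. A different functional comes next, with one basis set and then with another. With the first of these, in electronic energy in the gas phase, the change from B3LYP-D3(BJ)/def2-SVP to M06-2X/6-31G(d)//B3LYP-D3(BJ)/def2-SVP raises the barrier, counted from the reactant at its lowest located minimum, by 2.0 kcal/mol. With the second, in electronic energy in the gas phase, the change from B3LYP-D3(BJ)/def2-SVP to M06-2X/def2-TZVP//B3LYP-D3(BJ)/def2-SVP raises the barrier, counted from the reactant at its lowest located minimum, by 1.4 kcal/mol. A third functional closes the row, again with two basis sets. On the first of them, in electronic energy in the gas phase, the change from B3LYP-D3(BJ)/def2-SVP to PBE0-D3(BJ)/def2-SVP//B3LYP-D3(BJ)/def2-SVP raises the barrier, counted from the reactant at its lowest located minimum, by 4.2 kcal/mol. On the second, in electronic energy in the gas phase, the change from B3LYP-D3(BJ)/def2-SVP to PBE0-D3(BJ)/def2-TZVP//B3LYP-D3(BJ)/def2-SVP raises the barrier, counted from the reactant at its lowest located minimum, by 2.4 kcal/mol.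

With the shifts in hand, how high is the barrier itself at each of these levels? The barrier in electronic energy above the reactant at its lowest located minimum in the gas phase, always with the saddle point and the minima on both sides as optimised at B3LYP-D3(BJ)/def2-SVP, comes to 10.8 kcal/mol at B3LYP-D3(BJ)/def2-SVP, 9.0 kcal/mol at B3LYP-D3(BJ)/def2-TZVP, 12.8 kcal/mol at M06-2X/6-31G(d), 12.2 kcal/mol at M06-2X/def2-TZVP, 14.9 kcal/mol at PBE0-D3(BJ)/def2-SVP and 13.2 kcal/mol at PBE0-D3(BJ)/def2-TZVP.

What energy lies between the two sides of the step, the ring compound on the left and the diene `C=C(CCC)C(=C)C(F)(F)F` with `N#N` on the right? The calculation starts from a -28.7 kcal/mol reaction energy in electronic energy between the separate, relaxed molecules of the two sides at B3LYP-D3(BJ)/def2-SVP in the gas phase. Beside it stands a -34.5 kcal/mol reaction energy in electronic energy between the separate, relaxed molecules of the two sides at B3LYP-D3(BJ)/def2-TZVP//B3LYP-D3(BJ)/def2-SVP in the gas phase. The second functional brings a -29.9 kcal/mol reaction energy in electronic energy between the separate, relaxed molecules of the two sides at M06-2X/6-31G(d)//B3LYP-D3(BJ)/def2-SVP in the gas phase. Its other basis set brings a -35.7 kcal/mol reaction energy in electronic energy between the separate, relaxed molecules of the two sides at M06-2X/def2-TZVP//B3LYP-D3(BJ)/def2-SVP in the gas phase. The third functional opens with a -20.7 kcal/mol reaction energy in electronic energy between the separate, relaxed molecules of the two sides at PBE0-D3(BJ)/def2-SVP//B3LYP-D3(BJ)/def2-SVP in the gas phase. The last figure for this step is a -24.8 kcal/mol reaction energy in electronic energy between the separate, relaxed molecules of the two sides at PBE0-D3(BJ)/def2-TZVP//B3LYP-D3(BJ)/def2-SVP in the gas phase.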